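`O=[C:4]=[CH:3]Br.C1COC(C[CH:9]=[O:6])O1`

Question: when bromine stands in place of fluorine on C3 of a haloketene, what happens to the barrier of its addition to an aldehyde, and which bond at the transition state shows the change?

Start from the structures. The bromo member is `O=[C:4]=[CH:3]Br.C1COC(C[CH:9]=[O:6])O1>>O=[C:4]1[C@@H:3](Br)[C@@H:9](CC2OCCO2)[O:6]1`, and the fluoro member is `O=[C:4]=[CH:3]F.C1COC(C[CH:9]=[O:6])O1>>O=[C:4]1[C@@H:3](F)[C@@H:9](CC2OCCO2)[O:6]1`. Both use the aldehyde `[O:6]=[CH:9]CC1OCCO1`, whose five-membered ring with two oxygens is attached through one methylene carbon to the aldehyde carbon C9. The ketene partners are `O=[C:4]=[CH:3]Br` and `O=[C:4]=[CH:3]F`. Two bonds form, C3-C9 and C4-O6, while C3-C4 drops to a single bond and C9-O6 drops to a single bond. The drawn product holds a four-membered ring with one oxygen in it. The halogen is the one change, and it sits directly on C3, an atom that gains a bond. Its neighbour C4 gains a bond as well.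

How high does the barrier stand with each halogen? Which new bond differs between the two transition states, the one at the halogen-bearing carbon or the one at its neighbour?

For the energies, what follows is electronic energy at ωB97M-V/def2-TZVP on geometries from B3LYP-D3(BJ)/def2-SVP in the gas phase wherever nothing else is named, with each barrier counted from the separated molecules. In the calculation, from the fluoro member to the bromo member the barrier in electronic energy above the separated molecules at ωB97M-V/def2-TZVP//B3LYP-D3(BJ)/def2-SVP in the gas phase goes up by 6.7 kcal/mol, from 13.2 kcal/mol to 19.9 kcal/mol. For comparison, the barrier in electronic energy above the separated molecules at B3LYP-D3(BJ)/def2-SVP in the gas phase for the bromo member, 15.3 kcal/mol, is higher than that for the fluoro member, 8.6 kcal/mol.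

Now take the transition states, one bond at a time. To follow each bond along its way, one measure is needed: the bond orders are of Wiberg's kind, in the IAO basis, at B3LYP-D3(BJ)/def2-SVP. The halogen stands on C3. The bond to ask about now is C3-C9. The optimised saddle points show C3-C9 at 2.34 Å at the transition state of the bromo member and C3-C9 at 2.37 Å at the transition state of the fluoro member. How far has this bond come toward its product value? Here the share of its change in bond order that C3-C9 has made at the transition state of the fluoro member, 24%, and that at the transition state of the bromo member, 28%, are about the same.

The neighbouring carbon C4 takes up the aldehyde oxygen O6 in the other new bond. For its length, the calculation finds that C4-O6 at the transition state of the fluoro member, 1.86 Å, is longer than that bond at the transition state of the bromo member, 1.77 Å. In terms of bond order, the share of its change in bond order that C4-O6 has made at the transition state of the fluoro member, 34%, is smaller than that at the transition state of the bromo member, 41%. As for the position along the path, the transition state is early in both members.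

Where does the step end? It ends at the ring product, and the reaction energy in electronic energy between the separate, relaxed molecules of the two sides at ωB97M-V/def2-TZVP//B3LYP-D3(BJ)/def2-SVP in the gas phase for the bromo member, -37.4 kcal/mol, is higher than that for the fluoro member, -45.8 kcal/mol.

Which way does the barrier go with the C4-O6 distance in this pair?

In this pair the lower barrier in electronic energy above the separated molecules at ωB97M-V/def2-TZVP//B3LYP-D3(BJ)/def2-SVP in the gas phase goes with the longer C4-O6 distance at the transition state.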